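The forecaster pictured `C[Si](C)(C)C[Si:5](C)(C)[CH2:2][C:1]#[N:8]>>C[Si](C)(C)C[Si:5](C)(C)[N:8]=[C:1]=[CH2:2]` as a step in which Si5 would sit partly bonded to C2 and to N8 at once. The step drawn here, read from left to right, is a 1,3 shift of silicon from carbon to nitrogen in alpha-silyl nitriles. On the left, Si5 carries two methyl groups and a trimethylsilylmethyl group, and its fourth bond goes to the methylene carbon C2, which is joined to the cyano carbon C1. On the right, the same three groups stay on Si5, its fourth bond goes to N8, and the chain N8, C1, C2 is a run of two double bonds ending in a terminal methylene. Si5-C2 breaks and Si5-N8 forms. C2-C1 rises to a double bond, and the triple bond C1-N8 of the left side is drawn double on the right.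

The forecaster pictured the two methyls and the silylmethyl group in the equatorial plane of a trigonal bipyramid at silicon. A large silicon atom willing to expand its coordination should make such a shift feasible. The cyclic geometry should force a very acute angle at silicon and should bend the C2-C1-N8 angle away from linear. The forecaster judged that this cost could not be avoided. The forecaster thought the groups on silicon only mildly electron-releasing, and it reasoned that they would do little to stabilise pentacoordinate silicon. Their effect should leave the barrier close to that of a simple trimethylsilyl shift. The forecaster assumed that the cyano group would supply the acceptor nitrogen. The product was expected to lie a little above the reactant in energy, and the forecaster concluded that the transition state would be central. The new bond to nitrogen should still be noticeably longer than in the product, and the old bond to carbon should be clearly stretched. On this reasoning the forecaster inferred a single figure for the barrier and one distance each for Si5-C2 and Si5-N8.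

How high is the climb across this step? Unless the sentence names something else, read every energy as electronic energy at ωB97M-V/def2-TZVP on geometries from B3LYP-D3(BJ)/def2-SVP in the gas phase and every barrier as measured from the reactant at its lowest located minimum. The calculation arrives at a barrier of 51.2 kcal/mol at ωB97M-V/def2-TZVP//B3LYP-D3(BJ)/def2-SVP in the gas phase, in electronic energy, above the reactant at its lowest located minimum. The blind forecast of 37.0 kcal/mol for the barrier in electronic energy above the reactant at its lowest located minimum at ωB97M-V/def2-TZVP//B3LYP-D3(BJ)/def2-SVP in the gas phase was 14.2 kcal/mol too low. Between the two ends of the step lies an 8.4 kcal/mol reaction energy at ωB97M-V/def2-TZVP//B3LYP-D3(BJ)/def2-SVP in the gas phase, in electronic energy, between the reactant and the product, each at its lowest located minimum.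

Next comes the geometry at the top of that climb. The optimised transition state has a single imaginary frequency of 364i cm-1. The bond that breaks runs from Si5-C2 at 1.93 Å at the reactant end of the path to Si5-C2 at 2.46 Å at the transition state. The forecast of 2.30 Å for Si5-C2 was 0.16 Å too short. On the nitrogen side stands Si5-N8 at 2.36 Å. The forecast of 2.05 Å for Si5-N8 was 0.31 Å too short. The path ends with Si5-N8 at 1.78 Å at the product end of the path. Si5-N8 makes up 58% of the stretching of the two forming and breaking bonds in the imaginary mode, and Si5-C2 makes up 42% of the stretching of the two forming and breaking bonds in the imaginary mode.

The electronic side of the step remains. By bond order is meant the Wiberg bond order in the IAO basis, by charge the IAO charge, at B3LYP-D3(BJ)/def2-SVP. The exchange at silicon shows a bond order of 0.22 for Si5-C2 at the transition state and a bond order of 0.18 for Si5-N8. The carbon-carbon-nitrogen chain shows a bond order of 1.31 for C2-C1 and a bond order of 2.35 for C1-N8. For the migrating atom, the path leads from Si5 with a charge of 1.12 e at the reactant end of the path to Si5 with a charge of 1.26 e at the transition state. For the atom that receives it, the path leads from N8 with a charge of -0.27 e at the reactant end of the path to N8 with a charge of -0.38 e at the transition state. The methylene carbon goes from C2 with a charge of -0.56 e at the reactant end of the path to C2 with a charge of -0.56 e at the transition state.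

How far has each bond come? Si5-C2 has covered 74% of the way to its product bond order, while Si5-N8 has covered 21% of the way to its product bond order. Along the path the bonds change in one stage, and along the path Si5-C2 changes before Si5-N8. The two forming and breaking bonds have made 47% of their change in bond order on average at the transition state. The blind forecast that the transition state would be central holds: this is a central transition state.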